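At the reactant end of the path there are two molecules, and every bond they hold is a bond of the left side of the drawing. The step as drawn is `Cl[C:2]#[N+:7][O-:8].COC(=O)[C:6]1=[CH:4]CCCC1=O>>COC(=O)[C@:6]12C(=O)CCC[C@H:4]1[C:2](Cl)=[N:7][O:8]2`. The step drawn here, read from left to right, is a 1,3-dipolar cycloaddition of a nitrile oxide to an alkene.

Trust only what the drawing shows, and read it atom by atom. The open-chain molecule carries chlorine on C2. C2 is triply bonded to N7, and N7 is bonded to O8; the formal charges are plus on N7 and minus on O8. The other molecule is a six-membered ring with a ketone and an ester group. Its double bond is C4-C6. C6 bears the ester group and is also bonded to the ketone carbon, while C4 carries one hydrogen.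

Now the right side. Two bonds form, C2-C4 and O8-C6, so a five-membered ring closes through C2, N7, O8, C6 and C4. C4-C6 drops to a single bond. C2-N7, triple on the left, is double on the right. O8-N7 is drawn single on both sides. A drawing shows where the atoms end up, and it leaves the route between the two sides open, along with its height.

So any height needs its terms: unless something else is named, barriers are counted from the complex of the two partners and given in electronic energy, in the gas phase, at B3LYP-D3(BJ)/def2-SVP. For the bonds, the bond orders are of Wiberg's kind, in the IAO basis and the charges are IAO charges.

How far from each other are C2 and C4, and O8 and C6, on the reactant side of the path? At 2% of the stretch of the path in which the bonds change, the electronic energy at B3LYP-D3(BJ)/def2-SVP in the gas phase is 5.7 kcal/mol above the complex of the two partners, with C2-C4 at 2.53 Å (bond order 0.07), O8-C6 at 2.69 Å (0.04).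

Where along the path does the transition state lie? The transition state is reached at 27% of the stretch of the path in which the bonds change.

How high is it? The climb comes to a 9.3 kcal/mol barrier at B3LYP-D3(BJ)/def2-SVP in the gas phase, in electronic energy, above the complex of the two partners. Beside it stands a 13.6 kcal/mol barrier at ωB97M-V/def2-TZVP//B3LYP-D3(BJ)/def2-SVP in the gas phase, in electronic energy, above the complex of the two partners.

Is this transition state early or late, and by what measure? Early or late is judged here by the bond orders: on average the two forming bonds have come 23% of their way at the transition state (early under 40%, late over 60%), which makes it early; the place on the way, in per cent of the stretch, is a second measure.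

Do C2-C4 and O8-C6 change together, or one after the other? Along the path O8-C6 lags behind C2-C4.

At which place on the path is each of them midway? C2-C4 is half changed at 38% of the stretch of the path in which the bonds change, and O8-C6 is half changed at 61% of that stretch. Along the path the bonds change in one stage.

What do C2-C4 and O8-C6 look like on the product side of the stretch? At 97% of the stretch of the path in which the bonds change, the electronic energy at B3LYP-D3(BJ)/def2-SVP in the gas phase is 29.2 kcal/mol below the complex of the two partners, with C2-C4 at 1.53 Å (bond order 0.96), O8-C6 at 1.61 Å (0.81).

The point at 97% of that stretch is not the path's end: its energy stands 10.3 kcal/mol above the minimum at the product end of the path. The calculation gives the step a reaction energy of -39.5 kcal/mol at B3LYP-D3(BJ)/def2-SVP in the gas phase, in electronic energy, between the minima at the two ends of the path. On the same geometries the more reliable ωB97M-V/def2-TZVP gives this step a reaction energy of -49.8 kcal/mol.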